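Student: What happens along the path when this diazo compound meets this alkyne?

Tutor: The drawing is the place to begin: `COc1ccc([CH:3]=[N+:7]=[N-:5])cc1.FC(F)(F)C[C:6]#[CH:9]>>COc1ccc([C@@H:3]2[N:7]=[N:5][CH:9]=[C:6]2CC(F)(F)F)cc1`. Let us read it slowly, group by group. On the left, C3 carries one hydrogen and a benzene ring, and that ring has a methoxy group on the position opposite C3. Next to C3 stands N7, which bears the formal plus charge, and at the end of the chain stands N5, which bears the formal minus charge. The partner is a short alkyne. Its end carbon C9 carries one hydrogen, while C6 carries a methylene group, and that methylene group carries the trifluoromethyl group.

Now look at the right-hand side. The product holds a ring of five atoms. C3 is bonded to C6 there and N5 is bonded to C9, so two bonds form: C3-C6 and N5-C9. C3-N7 drops to a single bond, and C6-C9 drops to a double bond. N7-N5 is drawn double on both sides. The benzene ring stays on C3, and the methylene group stays on C6.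

As drawn, from left to right, this step is a 1,3-dipolar cycloaddition of a diazo compound to an alkyne.

Two conventions come with all that we read from here on. Here, unless something else is named, an energy here is an electronic energy at B3LYP-D3(BJ)/def2-SVP in the gas phase and a barrier is counted from the complex of the two partners. Likewise, charges are IAO charges and bond orders are Wiberg bond orders in the IAO basis.

Now take the atom pairs that must join, C3 with C6 and N5 with C9: 4% of the way along the stretch of the path in which the bonds change, the electronic energy at B3LYP-D3(BJ)/def2-SVP in the gas phase lies 10.9 kcal/mol above the complex of the two partners; C3-C6 measures 2.63 Å (bond order 0.06), N5-C9 measures 2.54 Å (0.07). Keep C3, C6, N5 and C9 in view.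

Where does the transition state lie? The transition state lies at 33% of the stretch of the path in which the bonds change.

How high does it stand? The calculation gives a barrier that comes to 18.2 kcal/mol in electronic energy above the complex of the two partners at B3LYP-D3(BJ)/def2-SVP in the gas phase. Beside it stands a barrier that comes to 21.1 kcal/mol in electronic energy above the complex of the two partners at ωB97M-V/def2-TZVP//B3LYP-D3(BJ)/def2-SVP in the gas phase.

How far have the two forming bonds changed there? The two forming bonds have made 27% of their change in bond order at the transition state, on average: by that measure (under 40% early, over 60% late) it is early; where it lies on the way, in per cent of the stretch, is another measure. The path runs in one stage.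

Now read the same pairs again, C3 with C6 and N5 with C9: 76% of the way along the stretch of the path in which the bonds change, the electronic energy at B3LYP-D3(BJ)/def2-SVP in the gas phase lies 12.4 kcal/mol below the complex of the two partners; C3-C6 measures 1.75 Å (bond order 0.84), N5-C9 measures 1.82 Å (0.80). At 76% of that stretch the path is not yet at its end: the energy there lies 31.5 kcal/mol above the minimum at the product end of the path. For the whole step, the calculation finds a reaction energy of -43.9 kcal/mol in electronic energy between the minima at the two ends of the path at B3LYP-D3(BJ)/def2-SVP in the gas phase.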